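Question: how high is the barrier for closing `[H]/[N:7]=[CH:4]\[C:6](N)=[CH:9]\C` to `CC1NC=C1N`, and by how much does that number move when the level of theory is changed while the geometries are kept?

At the saddle point the reacting atoms form a ring of four atoms: N7, C4, C6 and C9. With its labels the step is written `[H]/[N:7]=[CH:4]\[C:6](N)=[CH:9]\C>>C[CH:9]1[NH:7][CH:4]=[C:6]1N`. In the reactant `[H]/[N:7]=[CH:4]\[C:6](N)=[CH:9]\C` these four atoms make an open chain. N7 is doubly bonded to C4, C4 is singly bonded to C6, and C6 is doubly bonded to C9. C6 also carries an amino group, C9 carries a methyl group, and N7 keeps its hydrogen throughout. The two chain ends, N7 and C9, have no bond between them in the reactant, so closing the chain asks for one new bond. C9-N7 forms. C6-C9 drops to a single bond. C6-C4 rises to a double bond. C4-N7 drops to a single bond. The product `C[CH:9]1[NH:7][CH:4]=[C:6]1N` holds the same four atoms, now with the double bond between C4 and C6 and with the amino and methyl groups where they were.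

The saddle point and the minima on both sides of it were optimised at B3LYP-D3(BJ)/def2-SVP; each of the other three levels is a single point on those geometries. Two things are open. How does the barrier respond when each of the other levels takes the place of the geometry's own? And what does the barrier come to at each of them?

A convention for the energies is needed before any answer: what follows is electronic energy at B3LYP-D3(BJ)/def2-SVP in the gas phase wherever nothing else is named, with each barrier counted from the minimum at the reactant end of the path.

The shifts are taken one level at a time, beginning with the level that shares the basis set of the geometries. According to the calculation, going from B3LYP-D3(BJ)/def2-SVP to B3LYP/def2-SVP//B3LYP-D3(BJ)/def2-SVP, in electronic energy in the gas phase, moves the barrier, counted from the minimum at the reactant end of the path, by 0.1 kcal/mol, which counts as about the same. Next comes the first of the two levels with the other basis set, and here going from B3LYP-D3(BJ)/def2-SVP to M06-2X/def2-TZVP//B3LYP-D3(BJ)/def2-SVP, in electronic energy in the gas phase, raises the barrier, counted from the minimum at the reactant end of the path, by 1.5 kcal/mol. For the remaining level the calculation gives that going from B3LYP-D3(BJ)/def2-SVP to ωB97M-V/def2-TZVP//B3LYP-D3(BJ)/def2-SVP, in electronic energy in the gas phase, moves the barrier, counted from the minimum at the reactant end of the path, by 0.0 kcal/mol, which counts as about the same.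

With the shifts stated, the barriers themselves can be set out in the same order of levels. By the calculation, the barrier in electronic energy above the minimum at the reactant end of the path in the gas phase, always with the saddle point and the minima on both sides as optimised at B3LYP-D3(BJ)/def2-SVP, comes to 53.3 kcal/mol at B3LYP-D3(BJ)/def2-SVP, 53.4 kcal/mol at B3LYP/def2-SVP, 54.8 kcal/mol at M06-2X/def2-TZVP and 53.3 kcal/mol at ωB97M-V/def2-TZVP.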